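What could the forecaster see, and what was hidden from it? It saw two drawn molecules, a drawn product and the list of bonds that change; it saw no energy, no length and no bond order. The structures themselves are `CC(=O)[C:1]#[N+:8][O-:6]` and `[CH2:5]=[C:7](C)OC`, and they join to give `CO[C@:7]1(C)[CH2:5][O:6][N:8]=[C:1]1C(C)=O`. To fix the names, partner A is `CC(=O)[C:1]#[N+:8][O-:6]`, which bears C1, O6 and N8, and partner B is `[CH2:5]=[C:7](C)OC`, which bears C5 and C7. As drawn, C1 carries an acetyl group, and C7 carries a methoxy group and a methyl group, while C5 is a plain methylene end. The C1-C7 bond forms and the O6-C5 bond forms, so a ring of five atoms closes in the product.

How did the reasoning go from there? The forecaster reasoned that the acetyl group would make one partner poor in electrons and that the methoxy group would make the other rich in them. It reasoned that the frontier orbitals should therefore lie close in energy. A penalty for organising the two molecules was expected on top of that. On the lengths, the forecaster argued that the doubly substituted C7 should be hard to reach and that the methoxy oxygen would steady a positive charge growing there. It therefore expected C1-C7 to stay the longer contact at the saddle point. The forecaster thought that O6-C5 would be the shorter one, since it pictured the bare methylene end as the most reactive site. Both contacts were expected to remain stretched against the product, so the forecaster expected an early transition state.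

What has to be known to test this? Begin with geometry. The optimised saddle point has C1-C7 measuring 2.19 Å at the transition state. On this carbon-carbon contact, the forecast of 2.35 Å for C1-C7 came out 0.16 Å too long. Its companion in the same structure is O6-C5 measuring 2.31 Å. The forecast of 2.05 Å for O6-C5 came out 0.26 Å too short.

Is this structure a true saddle point, and what moves in it? The vibrational analysis shows a single imaginary frequency of 399i cm-1, and along the path the bonds change in one stage.

How far have the bonds come? A length alone does not say, and a definition is needed: bond orders are Wiberg bond orders in the IAO basis, at B3LYP-D3(BJ)/def2-SVP. By that count, C1-C7 has covered 33% of the way to its product bond order at the transition state, and O6-C5 has covered 26% of the way to its product bond order. As an overall figure, the two forming bonds have made 29% of their change in bond order on average. Regarding the position of the saddle point, the blind forecast that the transition state would be early holds: the transition state is early.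

Where does the cost of reaching it lie? Before any energy the convention must be stated: unless something else is named, an energy here is a free energy (harmonic, 1 M) at ωB97M-V/def2-TZVP on geometries from B3LYP-D3(BJ)/def2-SVP in the gas phase, and a barrier is counted from the complex of the two partners. Splitting the saddle point into its two fragments shows that the electronic distortion energy of partner B at B3LYP-D3(BJ)/def2-SVP in the gas phase, 7.6 kcal/mol, is smaller than that of partner A, 25.0 kcal/mol. Against this stands an electronic interaction energy of -19.8 kcal/mol between the two distorted partners at the transition state at B3LYP-D3(BJ)/def2-SVP in the gas phase. On the orbital question, the gap from the HOMO of partner A to the LUMO of partner B at B3LYP-D3(BJ)/def2-SVP, 8.6 eV, is larger than the gap from the HOMO of partner B to the LUMO of partner A at B3LYP-D3(BJ)/def2-SVP, 3.9 eV.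

How high is the climb itself? The calculation arrives at a 27.4 kcal/mol barrier in free energy (harmonic, 1 M) above the complex of the two partners at ωB97M-V/def2-TZVP//B3LYP-D3(BJ)/def2-SVP in the gas phase. For this height, the blind forecast of 14.0 kcal/mol for the barrier in free energy (harmonic, 1 M) above the complex of the two partners at ωB97M-V/def2-TZVP//B3LYP-D3(BJ)/def2-SVP in the gas phase came out 13.4 kcal/mol too low.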